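`CC[C:6](C)=[N+:7]=[N-:8].COC(=O)C[C:3]#[CH:9]`

I start with what sits on the reacting atoms. C6 carries a methyl and an ethyl group and is double-bonded to N7, with N8 at the end of the chain. C3 is the inner alkyne carbon, and it carries a methylene that leads to a methyl ester. C9 is the alkyne end and carries a hydrogen. I write the step out: `CC[C:6](C)=[N+:7]=[N-:8].COC(=O)C[C:3]#[CH:9]>>CC[C@@:6]1(C)[N:7]=[N:8][CH:9]=[C:3]1CC(=O)OC`. The step drawn here, read from left to right, is a 1,3-dipolar cycloaddition of a diazo compound to an alkyne.

I read off the bonds. C6-C3 forms. N8-C9 forms. C6-N7 drops to a single bond. C3-C9 is triple on the left and double on the right. C6, N7, N8, C9 and C3 make up a ring of five atoms.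

How high should the climb be, from the structures alone? The forecaster reasoned that the ethyl and methyl groups would make the diazo unit more nucleophilic. It expected a cost from bonding C6 to the substituted carbon C3. It expected the ester chain and the two alkyl groups to end up in the same quadrant of the transition state. The forecaster judged that the ester would give the alkyne little electronic help. The barrier should stand above that of a diazo compound adding to an unactivated terminal alkyne.

And the energy of the whole step? The forecaster reasoned that two new bonds in place of one alkyne bond and the diazo bonding would release a great deal of energy. It expected the alkyl groups of the diazo reactant and the new quaternary centre at C6 to trim that release. The step should be clearly exothermic and still short of extreme.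

I need a yardstick now. Unless something else is named, barriers are counted from the separated molecules and given in electronic energy, in the gas phase, at ωB97M-V/def2-TZVP//B3LYP-D3(BJ)/def2-SVP. How high is the saddle point? The calculation gives a barrier of 11.8 kcal/mol in electronic energy above the separated molecules at ωB97M-V/def2-TZVP//B3LYP-D3(BJ)/def2-SVP in the gas phase. The blind forecast of 20.0 kcal/mol for the barrier in electronic energy above the separated molecules at ωB97M-V/def2-TZVP//B3LYP-D3(BJ)/def2-SVP in the gas phase proved 8.2 kcal/mol too high.

Now I keep the geometries and change the level. One set of structures, the saddle point and the minima on both sides as optimised at B3LYP-D3(BJ)/def2-SVP, gives a barrier in electronic energy above the separated molecules in the gas phase of 8.0 kcal/mol at B3LYP-D3(BJ)/def2-SVP, 11.5 kcal/mol at M06-2X/6-311+G(d,p), 10.1 kcal/mol at PBE0-D3(BJ)/def2-TZVP, 11.8 kcal/mol at ωB97X-D/6-311+G(d,p) and 11.8 kcal/mol at ωB97M-V/def2-TZVP. I take each shift in turn. Set against B3LYP-D3(BJ)/def2-SVP, M06-2X/6-311+G(d,p)//B3LYP-D3(BJ)/def2-SVP raises the barrier, counted from the separated molecules, by 3.5 kcal/mol; both barriers are in electronic energy in the gas phase. Set against B3LYP-D3(BJ)/def2-SVP, PBE0-D3(BJ)/def2-TZVP//B3LYP-D3(BJ)/def2-SVP raises the barrier, counted from the separated molecules, by 2.1 kcal/mol; both barriers are in electronic energy in the gas phase. Set against B3LYP-D3(BJ)/def2-SVP, ωB97X-D/6-311+G(d,p)//B3LYP-D3(BJ)/def2-SVP raises the barrier, counted from the separated molecules, by 3.8 kcal/mol; both barriers are in electronic energy in the gas phase.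

I turn to the continuum media last. Going from the gas phase to a conductor-like polarizable continuum model of acetonitrile at B3LYP-D3(BJ)/def2-SVP, in electronic energy, raises the barrier, counted from the separated molecules, by 3.0 kcal/mol. The second model of that solvent comes next. Going from the gas phase to the SMD (solvation model based on density) continuum model of acetonitrile at B3LYP-D3(BJ)/def2-SVP, in electronic energy, raises the barrier, counted from the separated molecules, by 3.0 kcal/mol. Then the other solvent, with the same two models. Going from the gas phase to a conductor-like polarizable continuum model of toluene at B3LYP-D3(BJ)/def2-SVP, in electronic energy, raises the barrier, counted from the separated molecules, by 1.6 kcal/mol. Going from the gas phase to the SMD (solvation model based on density) continuum model of toluene at B3LYP-D3(BJ)/def2-SVP, in electronic energy, raises the barrier, counted from the separated molecules, by 2.0 kcal/mol.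

Where does the step lead? The path has a reaction energy of -56.4 kcal/mol in electronic energy between the minima at the two ends of the path at ωB97M-V/def2-TZVP//B3LYP-D3(BJ)/def2-SVP in the gas phase. The geometry's own level has a reaction energy of -51.3 kcal/mol in electronic energy between the minima at the two ends of the path at B3LYP-D3(BJ)/def2-SVP in the gas phase. The two sides have a reaction energy of -61.9 kcal/mol in electronic energy between the separate, relaxed molecules of the two sides at ωB97M-V/def2-TZVP//B3LYP-D3(BJ)/def2-SVP in the gas phase. The blind forecast of -38.0 kcal/mol for the reaction energy in electronic energy between the separate, relaxed molecules of the two sides at ωB97M-V/def2-TZVP//B3LYP-D3(BJ)/def2-SVP in the gas phase proved 23.9 kcal/mol too high.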